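`C[N:6]=[C:5]=Nc1ccco1.C[C:8](=[O:4])[OH:3]`

N6-H3 forms, C5-O4 forms and O3-H3 breaks in this step, and the atoms carry these labels in the reaction: `C[N:6]=[C:5]=Nc1ccco1.C[C:8](=[O:4])[OH:3]>>C[NH:6]/[C:5](=N/c1ccco1)[O:4][C:8](C)=[O:3]`. The step drawn here, read from left to right, is an addition of a carboxylic acid to a carbodiimide over a ring of six, giving the O-acylisourea. Two molecules stand on the left. One is `C[N:6]=[C:5]=Nc1ccco1`, a chain of two nitrogens joined through the carbon C5, with a double bond from C5 to each nitrogen. N6 carries a methyl group; the other nitrogen, which has no label, carries a furan ring at the ring carbon next to the ring oxygen. The other molecule, `C[C:8](=[O:4])[OH:3]`, is acetic acid: C8 bears a methyl group, a double bond to O4 and a single bond to O3, and O3 holds H3. One molecule stands on the right, `C[NH:6]/[C:5](=N/c1ccco1)[O:4][C:8](C)=[O:3]`. H3 passes from O3 to N6, where the new N6-H3 bond forms, and O3-H3 is lost. C5-O4 forms as a new bond. N6-C5 drops to a single bond. O4-C8 drops to a single bond, and C8-O3 rises to a double bond. In the product, C5 has three neighbours: N6, O4 and the unlabelled nitrogen, which it holds by a double bond. N6 has three as well: the methyl carbon, the former H3 and C5. The geometries come from B3LYP-D3(BJ)/def2-SVP and stay the same at both levels; reaction energies are differences between the separate, relaxed molecules of the two sides; electronic energies in the gas phase are used throughout. At B3LYP-D3(BJ)/def2-SVP this step's reaction energy is -22.3 kcal/mol; at B3LYP-D3(BJ)/def2-TZVP it is -16.0 kcal/mol: a shift of +6.3 kcal/mol. Over 49 counted steps of this class, the median shift is +6.5 kcal/mol, with eight of ten between +6.1 kcal/mol and +7.3 kcal/mol; this step is among those counted and lies inside that span. As to a further step of the class, its reaction energy at B3LYP-D3(BJ)/def2-SVP plus 6.5 kcal/mol stands for the one at B3LYP-D3(BJ)/def2-TZVP, give or take 0.8 kcal/mol, as far as that span reaches from the median; what the margin covers is the shift's spread among the counted steps, not the error of either level. For this step the rule yields -22.3 kcal/mol plus 6.5 kcal/mol, that is -15.8 kcal/mol, against -16.0 kcal/mol at B3LYP-D3(BJ)/def2-TZVP, 0.2 kcal/mol away, inside the margin.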